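Two molecules, and two ways of joining them. `CC(=O)Oc1ccc([C:6]#[N+:7][S-:1])cc1` carries a straight carbon-nitrogen-sulfur unit on an aryl ring, with an acetoxy group on the opposite side of that ring. C6 is bonded to the ring, N7 stands in the middle with a formal positive charge, and S1 is the free end with a formal negative charge. `CO[CH:3]=[CH2:5]` is the partner: C3 bears the methoxy group, and C5 is a methylene end.

The two ends of the unit, C6 and S1, have to bond to the two alkene carbons, and that can happen in two orientations. The path named substituted carbon at carbon runs as `CC(=O)Oc1ccc([C:6]#[N+:7][S-:1])cc1.CO[CH:3]=[CH2:5]>>CO[C@@H:3]1[C:6](c2ccc(OC(C)=O)cc2)=[N:7][S:1][CH2:5]1`, and in it C6-C3 and S1-C5 form. The path named substituted carbon at sulfur runs as `CC(=O)Oc1ccc([C:6]#[N+:7][S-:1])cc1.CO[CH:3]=[CH2:5]>>CO[C@H:3]1[S:1][N:7]=[C:6](c2ccc(OC(C)=O)cc2)[CH2:5]1`, and in it C6-C5 and S1-C3 form.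

The changes in the old bonds are shared. C3-C5 drops to a single bond on both paths, and C6-N7 is drawn as a double bond in both products. Each product is a five-membered ring. The one thing that differs is the neighbour of the carbon bearing the methoxy group: in one product that carbon is bonded to the carbon bearing the aryl ring, and in the other it is bonded to sulfur.

That leaves three questions for a chemist holding these two drawings. How far have the new bonds come when each path reaches its transition state? Which orientation has the lower barrier, and by how much? Where does the charge sit in each transition state?

Start with the new bonds. Charges are IAO charges and bond orders are Wiberg bond orders in the IAO basis, at B3LYP-D3(BJ)/def2-SVP. The transition state is early in both paths. Take the pairing of C6 with C3 and of S1 with C5: C6-C3 stands at 34% of its change in bond order at the transition state of the substituted carbon at carbon path, and S1-C5 stands at 31% of its change in bond order. Now the other pairing, C6 with C5 and S1 with C3: C6-C5 stands at 29% of its change in bond order at the transition state of the substituted carbon at sulfur path, and S1-C3 stands at 18% of its change in bond order.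

Next, the height of each transition state above the two starting molecules. For the energies, what follows is electronic energy at ωB97M-V/def2-TZVP on geometries from B3LYP-D3(BJ)/def2-SVP in the gas phase wherever nothing else is named, with each barrier counted from the separated molecules. Going from the substituted carbon at carbon path to the substituted carbon at sulfur path lowers the barrier in electronic energy above the separated molecules at ωB97M-V/def2-TZVP//B3LYP-D3(BJ)/def2-SVP in the gas phase by 4.0 kcal/mol, from 13.3 kcal/mol to 9.3 kcal/mol. On these two barriers, the substituted carbon at sulfur path is favoured over the substituted carbon at carbon path, of the paths computed. The method behind the geometries has its own pair of values, and there the barrier in electronic energy above the separated molecules at B3LYP-D3(BJ)/def2-SVP in the gas phase on the substituted carbon at sulfur path, 3.9 kcal/mol, is lower than that on the substituted carbon at carbon path, 8.2 kcal/mol. For the two rings at the end of each path, the reaction energy in electronic energy between the separate, relaxed molecules of the two sides at ωB97M-V/def2-TZVP//B3LYP-D3(BJ)/def2-SVP in the gas phase on the substituted carbon at sulfur path, -50.6 kcal/mol, is lower than that on the substituted carbon at carbon path, -47.2 kcal/mol.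

Now the charges in the two transition states, atom by atom. At the carbon bearing the aryl ring, the charge on C6 at the transition state of the substituted carbon at sulfur path, 0.12 e, is more positive than that at the transition state of the substituted carbon at carbon path, 0.09 e. The alkene carbons carry 0.04 e on C3 at the transition state of the substituted carbon at carbon path and -0.34 e on C5. In the rival orientation the same two carbons carry 0.09 e on C3 at the transition state of the substituted carbon at sulfur path and -0.37 e on C5. At the sulfur end, the charge on S1 at the transition state of the substituted carbon at sulfur path, -0.07 e, is more negative than that at the transition state of the substituted carbon at carbon path, 0.05 e.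

Does the barrier go along with the charge on S1?

In this pair the lower barrier in electronic energy above the separated molecules at ωB97M-V/def2-TZVP//B3LYP-D3(BJ)/def2-SVP in the gas phase goes with the more negative charge on S1 at the transition state.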